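In `C/[CH:10]=[CH:5]/C.Fc1cc(F)cc([C:2](=[O:4])[O:7][OH:6])c1>>C[C@@H:10]1[C@@H:5](C)[O:6]1.Fc1cc(F)cc([C:2]([OH:4])=[O:7])c1` the bonds C10-O6, C5-O6 and H6-O4 form, while O6-H6 and O6-O7 break. C10-C5 drops to a single bond, O7-C2 rises to a double bond, and C2-O4 drops to a single bond. The product `C[C@H:10]1[O:6][C@@H:5]1C` holds a three-membered ring. The second reaction starts from `C/[CH:10]=[CH:5]/Br` and the same partner, `[O:4]=[C:2]([O:7][OH:6])c1cc(F)cc(F)c1`. The one change is the group on C5: a methyl group in the methyl member, a bromine atom in the bromo member. C10 carries a methyl group in both. C5 is itself an atom that gains a bond in this step, namely C5-O6.

What has to be known? How high is each barrier? Which of the two new carbon-oxygen bonds answers to the change, and does the hydrogen answer at all? Where does each reaction end?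

A word on the energies comes before any number: unless the sentence names something else, read every energy as electronic energy at ωB97M-V/def2-TZVP on geometries from B3LYP-D3(BJ)/def2-SVP in the gas phase and every barrier as measured from the separated molecules. As for the barrier itself, from the methyl member to the bromo member the barrier in electronic energy above the separated molecules at ωB97M-V/def2-TZVP//B3LYP-D3(BJ)/def2-SVP in the gas phase goes up by 5.6 kcal/mol, from 18.5 kcal/mol to 24.1 kcal/mol. Does that order hang on the method? The barrier in electronic energy above the separated molecules at B3LYP-D3(BJ)/def2-SVP in the gas phase for the methyl member, 8.2 kcal/mol, is lower than that for the bromo member, 12.8 kcal/mol.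

A barrier is one number, and it leaves the structures unread. Distances and bond orders are needed for those, and the bond orders are of Wiberg's kind, in the IAO basis, at B3LYP-D3(BJ)/def2-SVP. Where on the path does each saddle point stand? The transition state is early in both members.

The change sits on C5. The bond to ask about next is C5-O6. How long is it in each member? C5-O6 at the transition state of the bromo member, 2.21 Å, is longer than that bond at the transition state of the methyl member, 2.13 Å. Then comes its neighbour, on the carbon that carries methyl in both members: C10-O6 at the transition state of the bromo member, 1.96 Å, is shorter than that bond at the transition state of the methyl member, 2.12 Å. Are the two new carbon-oxygen bonds matched inside each member? For the methyl member, C10-O6 at the transition state of the methyl member, 2.12 Å, and C5-O6, 2.13 Å, are about the same, and at the transition state of the methyl member, C10-O6 and C5-O6 are about equally far along. For the bromo member, C10-O6 at the transition state of the bromo member, 1.96 Å, is shorter than C5-O6, 2.21 Å. A sceptic wants a second measure for C10-O6, its bond order. The share of its change in bond order that C10-O6 has made at the transition state of the methyl member, 29%, is smaller than that at the transition state of the bromo member, 39%.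

That leaves the hydrogen. Where does H6 stand between O6 and O4? O6-H6 at the transition state of the methyl member, 1.00 Å, is shorter than H6-O4, 1.66 Å, and H6-O4 at the transition state of the bromo member, 1.62 Å, is longer than O6-H6, 1.01 Å. Set side by side, H6-O4 at the transition state of the methyl member, 1.66 Å, is longer than that bond at the transition state of the bromo member, 1.62 Å. How does this transfer compare with C10-O6 in each member? C10-O6 is further along than H6-O4 at the transition state of the methyl member, and C10-O6 is further along than H6-O4 at the transition state of the bromo member. And the breaking O6-O7? At the transition state of the methyl member, O6-O7 is further along than H6-O4, and at the transition state of the bromo member, H6-O4 is less advanced than O6-O7. The remaining quantities can be read in one line: the two members are about the same in the O6-H6 distance, the O6-O7 distance, the share of its change in bond order that C5-O6 has made, the share of its change in bond order that H6-O4 has made, the share of its change in bond order that O6-H6 has made and the share of its change in bond order that O6-O7 has made, all at the transition state.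

Where does each reaction end? For the two products, the reaction energy in electronic energy between the separate, relaxed molecules of the two sides at ωB97M-V/def2-TZVP//B3LYP-D3(BJ)/def2-SVP in the gas phase for the methyl member, -53.5 kcal/mol, and that for the bromo member, -52.6 kcal/mol, are about the same.

Back to the changed carbon: does the C5-O6 distance at the transition state go along with the barrier in this pair?

In this pair the lower barrier in electronic energy above the separated molecules at ωB97M-V/def2-TZVP//B3LYP-D3(BJ)/def2-SVP in the gas phase goes with the shorter C5-O6 distance at the transition state.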